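What does the barrier of this sulfoxide and peracid step look like in two kinds of calculation, and what should I allow on a next step of its class?

Let us take it slowly, from the drawing: `C[S:9](C)=O.O=[N+]([O-])c1ccc([C:7](=[O:1])[O:6][OH:2])cc1>>C[S:9](C)(=O)=[O:2].O=[N+]([O-])c1ccc([C:7]([OH:1])=[O:6])cc1`. On the left, S9 carries two methyl groups and one doubly bonded oxygen, and those three are all its neighbours. In the partner, C7 carries a benzene ring, the doubly bonded O1 and the singly bonded O6. A nitro group stands on the ring carbon para to C7. O6 is joined by a single bond to O2, and O2 carries H2.

The step drawn here, read from left to right, is an oxidation of a sulfoxide to a sulfone by a peracid. The barrier is computed for the neutral sulfoxide and the neutral peracid in the gas phase, so it gives no rate, and this step alone does not show how a sulfoxide compares with its sulfide.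

Now the account, bond by bond. At the sulfur, S9-O2 forms, a new bond from S9 to an oxygen of the peracid. O2-O6 breaks, which parts the two peroxide oxygens. O2-H2 breaks as well, and H2-O1 forms, which places the hydrogen on the former carbonyl oxygen. Around C7 the drawing changes both carbon-oxygen bonds: O6-C7 rises to a double bond, and C7-O1 drops to a single bond. What is new on the right: S9 bears two doubly bonded oxygens, and C7 is the carbon of a carboxylic acid, with O1 as its hydroxyl oxygen.

Gas phase, electronic energies, barriers from the separated molecules; the geometries come from B3LYP-D3(BJ)/def2-SVP. 18.0 kcal/mol at M06-2X/def2-TZVP, 14.8 kcal/mol at ωB97M-V/def2-TZVP: this step's barrier moves by -3.2 kcal/mol between the two. Its class, 44 steps computed alike, has a median of -3.4 kcal/mol for that change, with eight of ten from -3.8 kcal/mol to -3.1 kcal/mol: this step lies inside that span. For a next step of this class computed alike, add the class's median to its barrier at M06-2X/def2-TZVP and allow 0.4 kcal/mol either way for the barrier at ωB97M-V/def2-TZVP: in the class itself that held for eight of ten or more of the steps. This step's own two misses: 3.2 kcal/mol with nothing added, 0.2 kcal/mol with the median added (14.6 kcal/mol against 14.8 kcal/mol); the second is within the allowance. The 44 steps counted include this step.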